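Two molecules are drawn: `COC(=O)[N-:4]/[N+:2](C)=[N:7]/C` and `N#C[C:9](C#N)=[CH2:8]`. The nitrogen partner is a chain of three nitrogens, N4, N2 and N7, with a formal negative charge on N4 and a formal positive charge on N2. N4 bears the ester group, N2 a methyl group and N7 another methyl group, and N2 and N7 are joined by a double bond. In the alkene the two carbons differ: C9 bears both cyano groups, while C8 is a bare methylene end.

The chain can add across the alkene in two ways, and each closes a five-membered ring. On path 1, N7-C8 forms and N4-C9 forms, giving `COC(=O)[N:4]1[N:2](C)[N:7](C)[CH2:8][C:9]1(C#N)C#N`. On path 2, N7-C9 forms and N4-C8 forms, giving `COC(=O)[N:4]1[CH2:8][C:9](C#N)(C#N)[N:7](C)[N:2]1C`. In both, N7-N2 and C8-C9 each drop to a single bond. What differs is which nitrogen end meets which alkene carbon.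

The forecaster reasoned that the alkene would be the acceptor. It reasoned that the two cyano groups on C9 would pull the density of the empty orbital toward themselves and leave its largest lobe on C8. The forecaster thought that the ester group on N4 would delocalise the negative charge and shrink the filled lobe at that nitrogen. The forecaster expected that N7 would keep its lone-pair density with only a methyl group beside it, and that it would be the more nucleophilic end. Pairing the larger lobes would put N7 on C8, the pairing of path 1. Path 2 would set the weaker nucleophile N4 on the better acceptor site and force N7 onto the carbon with the two cyano groups. The forecaster expected that path 1 would have the lower barrier by a clear margin.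

Barriers are counted from the separated molecules; unless something else is named they are given in electronic energy, in the gas phase, at ωB97M-V/def2-TZVP//B3LYP-D3(BJ)/def2-SVP. The blind forecast that path 1 would have the lower barrier does not hold: the barrier in electronic energy above the separated molecules at ωB97M-V/def2-TZVP//B3LYP-D3(BJ)/def2-SVP in the gas phase on path 1, 2.5 kcal/mol, is higher than that on path 2, -6.0 kcal/mol. As for the size of the separation between the two paths, the blind forecast of 3.0 kcal/mol for the gap by which path 1 would lie below the other, both barriers taken in electronic energy above the separated molecules at ωB97M-V/def2-TZVP//B3LYP-D3(BJ)/def2-SVP in the gas phase, came out 11.5 kcal/mol too large. Path 2 is favoured over path 1, of the paths computed. In the calculation, the barrier in electronic energy above the separated molecules at ωB97M-V/def2-TZVP//B3LYP-D3(BJ)/def2-SVP in the gas phase of path 2 lies 8.5 kcal/mol below that of path 1.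

With the energies in place, the geometry at each saddle point can be examined through the two forming bonds. By bond order is meant the Wiberg bond order in the IAO basis, by charge the IAO charge, at B3LYP-D3(BJ)/def2-SVP. On path 1, the optimised saddle point shows 1.88 Å for N7-C8 and 2.47 Å for N4-C9 at the transition state of path 1. N7-C8 is further along than N4-C9 at the transition state of path 1. Path 2 has 2.62 Å for N7-C9 and 1.93 Å for N4-C8 at the transition state of path 2. At the transition state of path 2, N7-C9 is less advanced than N4-C8. As to where the saddle points stand along the reaction, the transition state is early in both paths.

The charges allow the two saddle points to be set side by side, atom by atom. At the ester-bearing end of the chain, the charge on N4 at the transition state of path 1, -0.23 e, and that at the transition state of path 2, -0.22 e, are about the same. At the methyl-bearing end, the calculation has -0.15 e on N7 at the transition state of path 1 against -0.13 e on N7 at the transition state of path 2. Of the two alkene carbons, path 1 has -0.17 e on C8 at the transition state of path 1 and -0.12 e on C9. Path 2 has -0.14 e on C8 at the transition state of path 2 and -0.17 e on C9.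

Turning from the saddle points to the two ring products, the reaction energy in electronic energy between the separate, relaxed molecules of the two sides at ωB97M-V/def2-TZVP//B3LYP-D3(BJ)/def2-SVP in the gas phase on path 1, -41.2 kcal/mol, and that on path 2, -41.8 kcal/mol, are about the same. The energies from the level of the geometries can then be read beside the barriers given above: the barrier in electronic energy above the separated molecules at B3LYP-D3(BJ)/def2-SVP in the gas phase on path 2, -12.2 kcal/mol, is lower than that on path 1, -5.0 kcal/mol.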